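Take the step as drawn, `CC[N+:4](=[CH2:1])[O-:5].CCOC(=O)C[C:2]#[CH:9]>>CCOC(=O)C[C:2]1=[CH:9][O:5][N:4](CC)[CH2:1]1`, and look at what sits on the reacting atoms. C1 is a bare methylene end, joined by a double bond to N4. N4 bears the positive charge and carries an ethyl group and O5, which bears the negative charge. On the other partner, C9 is the terminal alkyne carbon and holds one hydrogen. C2 carries a methylene group, and that methylene links it to the ethyl ester group. The step drawn here, read from left to right, is a 1,3-dipolar cycloaddition of a nitrone to an alkyne. The new bonds are C1-C2 and O5-C9. C1-N4 drops to a single bond, and C2-C9 drops to a double bond. The product has a five-membered ring.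

The forecaster reasoned that the methylene would insulate the ester group from the triple bond. It thought that the alkyne would give little electronic acceleration. The forecaster judged both partners to be small. It expected a barrier above that of activated alkynes. The forecaster argued that giving up a triple bond for a double bond and two new sigma bonds should release much energy. It reasoned that relief of the charge separation in the nitrone should add to that. It thought that the weak nitrogen-oxygen bond in the ring should take some of that back.

How high is the climb to the saddle point? Here the level is ωB97M-V/def2-TZVP//B3LYP-D3(BJ)/def2-SVP in the gas phase, energies are told in electronic energy and a barrier is measured from the separated molecules, save where something else is named. The calculation gives a barrier of 11.5 kcal/mol in electronic energy above the separated molecules at ωB97M-V/def2-TZVP//B3LYP-D3(BJ)/def2-SVP in the gas phase. The blind forecast of 21.0 kcal/mol for the barrier in electronic energy above the separated molecules at ωB97M-V/def2-TZVP//B3LYP-D3(BJ)/def2-SVP in the gas phase came out 9.5 kcal/mol too high.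

What do other methods say about the same saddle point? Keeping the structures of the saddle point and of the minima on both sides as B3LYP-D3(BJ)/def2-SVP gave them, the barrier in electronic energy above the separated molecules in the gas phase is 6.1 kcal/mol at B3LYP-D3(BJ)/def2-SVP, 11.2 kcal/mol at B3LYP-D3(BJ)/def2-TZVP, 12.8 kcal/mol at M06-2X/def2-TZVP, 8.9 kcal/mol at ωB97X-D/def2-SVP and 11.5 kcal/mol at ωB97M-V/def2-TZVP. Changing only the basis set, set against B3LYP-D3(BJ)/def2-SVP, B3LYP-D3(BJ)/def2-TZVP//B3LYP-D3(BJ)/def2-SVP raises the barrier, counted from the separated molecules, by 5.1 kcal/mol; both barriers are in electronic energy in the gas phase. Changing the functional and the basis set, set against B3LYP-D3(BJ)/def2-SVP, M06-2X/def2-TZVP//B3LYP-D3(BJ)/def2-SVP raises the barrier, counted from the separated molecules, by 6.7 kcal/mol; both barriers are in electronic energy in the gas phase. Changing only the functional, set against B3LYP-D3(BJ)/def2-SVP, ωB97X-D/def2-SVP//B3LYP-D3(BJ)/def2-SVP raises the barrier, counted from the separated molecules, by 2.8 kcal/mol; both barriers are in electronic energy in the gas phase.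

The medium is the last thing to vary. For acetonitrile, the barrier, counted from the separated molecules, rises by 5.3 kcal/mol on the way from the gas phase into a conductor-like polarizable continuum model of acetonitrile, at B3LYP-D3(BJ)/def2-SVP, in electronic energy. With the second acetonitrile model, the barrier, counted from the separated molecules, rises by 4.8 kcal/mol on the way from the gas phase into the SMD (solvation model based on density) continuum model of acetonitrile, at B3LYP-D3(BJ)/def2-SVP, in electronic energy. For toluene, the barrier, counted from the separated molecules, rises by 2.9 kcal/mol on the way from the gas phase into a conductor-like polarizable continuum model of toluene, at B3LYP-D3(BJ)/def2-SVP, in electronic energy. With the second toluene model, the barrier, counted from the separated molecules, rises by 2.7 kcal/mol on the way from the gas phase into the SMD (solvation model based on density) continuum model of toluene, at B3LYP-D3(BJ)/def2-SVP, in electronic energy.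

Where does the step lead? The path closes with a -45.1 kcal/mol reaction energy in electronic energy between the minima at the two ends of the path at ωB97M-V/def2-TZVP//B3LYP-D3(BJ)/def2-SVP in the gas phase. The same path shows a -42.9 kcal/mol reaction energy in electronic energy between the minima at the two ends of the path at B3LYP-D3(BJ)/def2-SVP in the gas phase. The two sides stand at a -51.6 kcal/mol reaction energy in electronic energy between the separate, relaxed molecules of the two sides at ωB97M-V/def2-TZVP//B3LYP-D3(BJ)/def2-SVP in the gas phase. The blind forecast of -46.0 kcal/mol for the reaction energy in electronic energy between the separate, relaxed molecules of the two sides at ωB97M-V/def2-TZVP//B3LYP-D3(BJ)/def2-SVP in the gas phase came out 5.6 kcal/mol too high.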